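Which bonds have to be made and broken in `Cc1ccc([C:7]2=[CH:1][C@@H:5]([SiH3:9])[CH:3]=[CH:4]2)cc1>>Cc1ccc([C:7]2=[CH:4][C@H:3]([SiH3:9])[CH:5]=[CH:1]2)cc1`, and what barrier does the calculation give for the step?

The step drawn here, read from left to right, is a [1,5]-sigmatropic shift of a silyl group around a cyclopentadiene ring.

The bond to be made is Si9-C3 and the bond to be broken is Si9-C5, and both belong to the silicon of the silyl group, which carries three hydrogens. The reactant has a five-membered carbon ring, running C7, C1, C5, C3, C4 and closing back on C7. Its two double bonds are C7-C1 and C3-C4, and C5 is the one saturated ring carbon. C5 bears the silyl group and one hydrogen, and it is a stereocentre as drawn. C3 is bonded to C5 and bears one hydrogen, as do C1 and C4. C7 bears no hydrogen; it carries a tolyl group, a benzene ring with a methyl group para to the bond to C7.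

With the silyl group on C3, the double bonds of the ring have to change places: C5-C1 rises to a double bond, C4-C7 rises to a double bond, C3-C4 drops to a single bond, and C7-C1 drops to a single bond. No bond of the tolyl group is among those that change.

In the product, C3 is the saturated ring carbon and the new stereocentre, bearing the silyl group and one hydrogen, while C5 bears one hydrogen alone and C7 keeps the tolyl group.

On geometries from B3LYP-D3(BJ)/def2-SVP throughout: electronic energies in the gas phase, with barriers from the reactant at its lowest located minimum. Between B3LYP/def2-SVP and B3LYP-D3(BJ)/def2-SVP this step's barrier moves by -0.5 kcal/mol: from 14.9 kcal/mol to 14.4 kcal/mol. The class's own record, 212 steps computed alike: a median move of -0.4 kcal/mol, eight of ten from -1.1 kcal/mol to +0.4 kcal/mol: this step lies inside that span. The class's median move, -0.4 kcal/mol, is small: what counts on a next step of this class computed alike is the allowance: the barrier at B3LYP/def2-SVP with the median added came within 0.8 kcal/mol of the barrier at B3LYP-D3(BJ)/def2-SVP in eight of ten or more of these steps. On this step itself 14.9 kcal/mol with the median added gives 14.5 kcal/mol, 0.1 kcal/mol from the 14.4 kcal/mol at B3LYP-D3(BJ)/def2-SVP: within that allowance.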